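At the reactant end of the path stands `CC(C)C/[CH:8]=[CH:1]/[CH2:6][B:4]1OCCO1`, with every bond still as drawn. B4 is bonded to the methylene carbon C6 and to two ring oxygens. C6 is bonded to C1, and C1 is joined by a double bond to C8, which also carries the isobutyl group. The ring in this molecule is five-membered: one boron, two oxygens and two carbons. The whole step, as drawn, is `CC(C)C/[CH:8]=[CH:1]/[CH2:6][B:4]1OCCO1>>CC(C)C[C@@H:8]([CH:1]=[CH2:6])[B:4]1OCCO1`. As drawn, from left to right, this step is a 1,3-borotropic shift of an allylboron compound.

In the drawn product `[CH2:6]=[CH:1][C@H:8](CC(C)C)[B:4]1OCCO1`, the boron atom stands on the other end of the three-carbon chain. There C8 holds B4, the isobutyl group, C1 and one hydrogen, while C1 and C6 make up a terminal vinyl group. C1 sits in the middle of that chain, bonded to C6 and C8 on both sides of the drawing. The oxygens stay on boron in both structures, and the ring is drawn alike on both sides. B4-C8 forms, and B4-C6 breaks. C6-C1 rises to a double bond. C1-C8 drops to a single bond. The drawing alone gives no energy and no position for the transition state.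

For what comes now, barriers are counted from the minimum at the reactant end of the path; unless something else is named they are given in electronic energy, in the gas phase, at B3LYP-D3(BJ)/def2-SVP. Likewise, bond orders are Wiberg bond orders in the IAO basis. The path has a single stage.

The bonds to watch are B4-C8 and B4-C6, both at the boron atom. In the calculation, at 1% of the stretch of the path in which the bonds change the electronic energy at B3LYP-D3(BJ)/def2-SVP in the gas phase is 17.8 kcal/mol above the minimum at the reactant end of the path, with B4-C8 at 2.51 Å (bond order 0.09), B4-C6 at 1.57 Å (0.93).

Where does the transition state lie? The transition state comes at 56% of the stretch of the path in which the bonds change. The two bonds at B4 are again the ones to look at there, and in the calculation at 56% of the stretch of the path in which the bonds change the electronic energy at B3LYP-D3(BJ)/def2-SVP in the gas phase is 42.4 kcal/mol above the minimum at the reactant end of the path, with B4-C8 at 1.82 Å (bond order 0.52), B4-C6 at 1.88 Å (0.49). At 56% of that stretch the path is not yet at its end: the energy there lies 37.9 kcal/mol above the minimum at the product end of the path. The calculation gives a 4.5 kcal/mol reaction energy in electronic energy between the minima at the two ends of the path at B3LYP-D3(BJ)/def2-SVP in the gas phase.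

How much of the change in bond order at B4 has been made at the transition state? The two forming and breaking bonds have made 53% of their change in bond order at the transition state, on average: by that measure (under 40% early, over 60% late) it is central; where it lies on the way, in per cent of the stretch, is another measure.

How high is the barrier of this shift? The path has a barrier in electronic energy above the minimum at the reactant end of the path at B3LYP-D3(BJ)/def2-SVP in the gas phase that comes to 42.4 kcal/mol. Beside it stands a barrier in electronic energy above the minimum at the reactant end of the path at ωB97M-V/def2-TZVP//B3LYP-D3(BJ)/def2-SVP in the gas phase that comes to 40.9 kcal/mol.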